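Bonds to make and break in `[C:3](=[CH:1]/C)(/c1cn(-c2cc3c(c(c2)C)nc(cc3)O)c(C)n1)[O:5][CH2:2][CH:9]=[CH2:6]>>c1c(C)c2nc(ccc2cc1-n1cc([C:3]([C@H:1]([CH2:6][CH:9]=[CH2:2])C)=[O:5])nc1C)O`: C6-C1 forms and C2-O5 breaks. Read left to right, the step is the Claisen rearrangement of an allyl enol ether.

Reading the labels: O5 links C3 to the methylene carbon C2, C2 is bonded to C9, and C9 is doubly bonded to the terminal carbon C6. C3 is doubly bonded to C1, and C1 carries a methyl group and one hydrogen. C3 also carries the imidazole ring, whose nitrogen bears the bicyclic aryl group; that part of the molecule is drawn unchanged on both sides. Other drawn changes: C3-C1 turns into a single bond and O5-C3 becomes a double bond, giving the ketone. C6-C9 becomes a single bond and C9-C2 turns into a double bond. In the product C1 is a stereocentre.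

Open questions. How long are C6-C1 and C2-O5 at the saddle? How much bonding do these and the neighbouring bonds show there? What is the barrier, and where does the step end?

Lengths come up now. The optimised structure has 2.15 Å for C6-C1 and 1.81 Å for C2-O5 in the transition state. For scale, the computation shows a C2-O5 distance of 1.43 Å at the reactant end of the path and C6-C1 at 1.54 Å at the product end.

Next, the bonding, and a note for my later self: Wiberg bond orders stem from GFN2-xTB. The two bonds that form and break show a bond order of 0.35 for C6-C1 at the saddle point and a bond order of 0.53 for C2-O5. The allyl fragment has a bond order of 1.33 for C9-C2 and a bond order of 1.54 for C6-C9. On the enol side I find a bond order of 1.29 for O5-C3 and a bond order of 1.42 for C3-C1.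

Now the height. For the energies, gas-phase electronic energy is meant, counted from the minimum on the reactant side, if nothing else is said. Energies and coordinates were obtained with a neural network potential named OrbMol v2. This step has a barrier that comes to 25.2 kcal/mol. For the overall step there is a reaction energy of -25.4 kcal/mol between the path's two minima. The path was traced from a single initial conformer. The potential was fitted to ωB97M-V with def2-TZVPD. A correction fitted to DFT on similar steps lowered the energy of the saddle point by three tenths of a kcal/mol.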